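`Cl[C:4]#[N+:8][N-:1]c1ccccc1.c1csc([CH:9]=[O:2])c1`

Let us start at the board with what the drawing gives us. On the left-hand molecule a chlorine sits on C4, and C4 is joined by a triple bond to N8, which bears the formal plus charge. N8 is joined to N1, which bears the formal minus charge, and N1 carries the phenyl ring. On the other partner, C9 is the aldehyde carbon: it holds one hydrogen, a double bond to O2 and a thiophene ring, attached through the ring carbon next to sulfur. We write it all out: `Cl[C:4]#[N+:8][N-:1]c1ccccc1.c1csc([CH:9]=[O:2])c1>>Cl[C:4]1=[N:8][N:1](c2ccccc2)[C@@H:9](c2cccs2)[O:2]1`.

The step drawn here, read from left to right, is a 1,3-dipolar cycloaddition of a nitrile imine to a carbonyl group.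

Now we read the right-hand side against the left. C4 and N1 are the two ends of the three-atom chain C4, N8, N1, and C9 and O2 are the two ends of the carbonyl group. C4 meets O2 and N1 meets C9. Two bonds form, C4-O2 and N1-C9, and a ring closes through C4, N8, N1, C9 and O2. O2-C9 drops to a single bond. C4-N8 is drawn triple on the left and double on the right. The chlorine stays on C4, the phenyl ring stays on N1 and the thiophene ring stays on C9, which now carries four different groups.

We have two conventions to write up in the corner of the board. The level is B3LYP-D3(BJ)/def2-SVP in the gas phase and the energies are given in electronic energy, unless something else is named; a barrier is counted from the complex of the two partners. Bond orders are Wiberg bond orders in the IAO basis.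

The atoms to watch are C4 and O2 on one side, N1 and C9 on the other. 1% into the stretch of the path in which the bonds change, the electronic energy at B3LYP-D3(BJ)/def2-SVP in the gas phase stands at 4.2 kcal/mol above the complex of the two partners; C4-O2 is 2.44 Å long (bond order 0.06), N1-C9 is 2.70 Å long (0.06).

Where on this path does the transition state lie? The transition state lies at 35% of the stretch of the path in which the bonds change.

How high does it stand? The calculation gives a barrier of 7.6 kcal/mol in electronic energy above the complex of the two partners at B3LYP-D3(BJ)/def2-SVP in the gas phase. Beside it we write a barrier of 9.6 kcal/mol in electronic energy above the complex of the two partners at ωB97M-V/def2-TZVP//B3LYP-D3(BJ)/def2-SVP in the gas phase.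

How far have the two forming bonds come at the transition state? The two forming bonds have made 24% of their change in bond order at the transition state, on average: by that measure (under 40% early, over 60% late) it is early; where it lies on the way, in per cent of the stretch, is another measure. The path runs in one stage.

We go back to C4-O2 and N1-C9 on the other side of the transition state. 77% into the stretch of the path in which the bonds change, the electronic energy at B3LYP-D3(BJ)/def2-SVP in the gas phase stands at 15.3 kcal/mol below the complex of the two partners; C4-O2 is 1.40 Å long (bond order 0.96), N1-C9 is 2.00 Å long (0.59).

The point at 77% of that stretch is not the path's end: its energy stands 23.6 kcal/mol above the minimum at the product end of the path. The calculation finds a -38.9 kcal/mol reaction energy in electronic energy between the minima at the two ends of the path at B3LYP-D3(BJ)/def2-SVP in the gas phase. This step's reaction energy is better taken from ωB97M-V/def2-TZVP, which on the same geometries gives -48.8 kcal/mol.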